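In `C/[N:9]=[N+:3](\C)[N-:5]C(=O)CC#N.N#CC[C:7]#[CH:2]>>C[N:9]1[N:3](C)[N:5](C(=O)CC#N)[C:7](CC#N)=[CH:2]1`, two bonds have to be made, N9-C2 and N5-C7, and none has to break.

As drawn, from left to right, this step is a 1,3-dipolar cycloaddition of an azimine to an alkyne.

What does the azimine `C/[N:9]=[N+:3](\C)[N-:5]C(=O)CC#N` bring? It brings a chain of three nitrogens, N9, N3 and N5. N9 bears a methyl group and is joined to N3 by a double bond. N3, the middle atom of the chain, bears another methyl group and the formal positive charge. N5 holds the formal negative charge and is bonded to a carbonyl carbon, whose other substituent is a cyanomethyl group.

What does the alkyne `[CH:2]#[C:7]CC#N` bring? It brings the carbon-carbon triple bond C2-C7. C2 is the terminal carbon and bears a hydrogen. C7 is the internal carbon and bears a cyanomethyl group, a methylene linked to a cyano group.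

Which end of the chain meets which carbon? As drawn, N9 bonds to C2, and N5 bonds to C7. The methyl-bearing end of the chain is thus joined to the hydrogen-bearing alkyne carbon, and the carbonyl-bearing end to the carbon with the cyanomethyl group.

What becomes of the bonds already there? N9-N3 drops to a single bond. C2-C7, a triple bond in the alkyne, is a double bond in the product. N3-N5 is drawn as a single bond on both sides of the arrow. At the saddle point the reacting atoms form a ring of five atoms.

What is new in the product `CN1C=C(CC#N)N(C(=O)CC#N)N1C`? It has a five-membered ring of three nitrogens in a row and two carbons, uncharged as drawn, and each ring atom bears the one substituent it brought.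

Both barriers count from the separated molecules, at B3LYP-D3(BJ)/def2-SVP in the gas phase, with geometries and harmonic frequencies of that level; in this class two molecules meet at the saddle point. Added here is the change in zero-point energy, the energy that a molecule's vibrations keep even at absolute zero. In electronic energy 2.0 kcal/mol, with zero-point energy 3.1 kcal/mol: this reaction's correction comes to +1.1 kcal/mol. 338 reactions counted for the class: a median correction of +1.0 kcal/mol, four in five between +0.7 kcal/mol and +1.3 kcal/mol. Among these reactions a correction of +1.0 kcal/mol brought the electronic barrier to the one with zero-point energy, within a margin of 0.3 kcal/mol, in at least four cases in five. For this reaction the sum is 3.0 kcal/mol, the computed barrier 3.1 kcal/mol: a gap of 0.1 kcal/mol, inside the margin.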